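Two bonds have to be made in `C=C/[CH:4]=[N+:9](/C)[O-:2].CO/[CH:5]=[CH:1]/C>>C=C[C@H:4]1[N:9](C)[O:2][C@@H:5](OC)[C@@H:1]1C`: C4-C1 and O2-C5. Nothing is cut outright. C4-N9 drops to a single bond, and C1-C5 drops to a single bond. `C=C/[CH:4]=[N+:9](/C)[O-:2]` supplies C4, N9 and O2, `CO/[CH:5]=[CH:1]/C` supplies C5 and C1, and the product ring holds those five atoms, with the vinyl group on C4, a methyl group on N9, the methoxy group on C5 and another methyl group on C1.

The step drawn here, read from left to right, is a 1,3-dipolar cycloaddition of a nitrone to an alkene. The transition state in this calculation is the endo one, with methyl as the reference group.

Anyone planning this reaction wants one number for it, and the questions start straight away. How high is the pass between the two partners and the ring? Where does the count start: with the two molecules apart, or with the complex they form? Does the height stay put when the method of calculation changes?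

Unless something else is named, an energy here is an electronic energy at ωB97M-V/def2-TZVP on geometries from B3LYP-D3(BJ)/def2-SVP in the gas phase and a barrier is counted from the separated molecules. The saddle point carries a barrier of 15.7 kcal/mol in electronic energy above the separated molecules at ωB97M-V/def2-TZVP//B3LYP-D3(BJ)/def2-SVP in the gas phase.

The reactant end of the path is a minimum of its own, the complex of the two partners, and the count can start there as well. The same saddle point then carries a barrier of 20.2 kcal/mol in electronic energy above the complex of the two partners at ωB97M-V/def2-TZVP//B3LYP-D3(BJ)/def2-SVP in the gas phase. The transition state has stayed where it was; only the zero has moved. How far apart do the two zeros lie at the level that made the geometries? Counted from the complex of the two partners the barrier in electronic energy at B3LYP-D3(BJ)/def2-SVP in the gas phase is 6.2 kcal/mol higher than counted from the separated molecules. One caution: in a basis of this size each partner borrows the other's basis functions once the two are close, which lowers the complex and the transition state by a few kcal/mol against the separated molecules (basis-set superposition).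

That leaves the method. Hold every structure fixed and work out the energies again with other tools. Keeping the structures of the saddle point and of the minima on both sides as B3LYP-D3(BJ)/def2-SVP gave them, the barrier in electronic energy above the separated molecules in the gas phase is 11.8 kcal/mol at B3LYP-D3(BJ)/def2-SVP, 12.0 kcal/mol at B3LYP-D3(BJ)/6-31G(d), 15.0 kcal/mol at M06-2X/6-311+G(d,p), 13.6 kcal/mol at ωB97X-D/def2-SVP and 15.7 kcal/mol at ωB97M-V/def2-TZVP.

Now take the switches one at a time. The first keeps the functional: in electronic energy in the gas phase, the change from B3LYP-D3(BJ)/def2-SVP to B3LYP-D3(BJ)/6-31G(d)//B3LYP-D3(BJ)/def2-SVP moves the barrier, counted from the separated molecules, by 0.2 kcal/mol: the two values count as about the same. The second changes the functional and keeps the basis set: in electronic energy in the gas phase, the change from B3LYP-D3(BJ)/def2-SVP to ωB97X-D/def2-SVP//B3LYP-D3(BJ)/def2-SVP raises the barrier, counted from the separated molecules, by 1.8 kcal/mol. The third changes both: in electronic energy in the gas phase, the change from B3LYP-D3(BJ)/def2-SVP to M06-2X/6-311+G(d,p)//B3LYP-D3(BJ)/def2-SVP raises the barrier, counted from the separated molecules, by 3.2 kcal/mol.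

Where does all this lead? The path ends at the ring `C=C[C@@H]1[C@@H](C)[C@H](OC)ON1C`. The step has a -22.2 kcal/mol reaction energy in electronic energy between the minima at the two ends of the path at B3LYP-D3(BJ)/def2-SVP in the gas phase. It also has a -31.3 kcal/mol reaction energy in electronic energy between the minima at the two ends of the path at ωB97M-V/def2-TZVP//B3LYP-D3(BJ)/def2-SVP in the gas phase.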